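`C/[N+:6]([O-:2])=[CH:3]/C1CC1.N#C[C:5](C#N)=[CH2:1]`

Two bonds have to be made, C3-C5 and O2-C1, and no bond is broken outright. That is all the drawings promise, so it is worth checking what else they show. The first partner is `C/[N+:6]([O-:2])=[CH:3]/C1CC1`: O2 carries the formal negative charge, N6 the positive one, and C3, doubly bonded to N6, bears a cyclopropyl group. The second partner is `N#C[C:5](C#N)=[CH2:1]`: C1 is a methylene end, and C5 bears both cyano groups. In the product `C[N:6]1[O:2][CH2:1][C:5](C#N)(C#N)[C@@H:3]1C1CC1` the atoms N6, O2, C1, C5 and C3 make up a five-membered ring. C3-N6 drops to a single bond. C5-C1 drops to a single bond as well.

The drawings leave several things open. Do the two new bonds close side by side, or one after the other? Where on the path does the transition state lie? How high is the barrier?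

A question about how far a bond has come needs a yardstick, and here by bond order is meant the Wiberg bond order in the IAO basis, by charge the IAO charge. A question about height needs a reference, and for what follows barriers are counted from the complex of the two partners; unless something else is named they are given in electronic energy, in the gas phase, at B3LYP-D3(BJ)/def2-SVP.

What has to be known at the reactant end is how the four reacting atoms stand: how long the two gaps are, whether either carries any bond order, and what the energy is. The calculation finds that at 1% of the stretch of the path in which the bonds change the electronic energy at B3LYP-D3(BJ)/def2-SVP in the gas phase is 1.1 kcal/mol above the complex of the two partners, with C3-C5 at 3.05 Å (bond order 0.03), O2-C1 at 2.21 Å (0.20).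

The next thing to ask about is the top of the path and its place. In the calculation the transition state comes at 52% of the stretch of the path in which the bonds change. One number for the height is a thin basis, so two levels are set beside each other. The path's own summit gives a barrier in electronic energy above the complex of the two partners at B3LYP-D3(BJ)/def2-SVP in the gas phase that comes to 8.0 kcal/mol. A single-point energy on the same geometries yields a barrier in electronic energy above the complex of the two partners at ωB97M-V/def2-TZVP//B3LYP-D3(BJ)/def2-SVP in the gas phase that comes to 7.3 kcal/mol.

Beyond the summit the ring still has to be finished. What to look at there is again each of the two gaps, with its length and its bond order, and the energy that remains. On the product side, at 76% of the stretch of the path in which the bonds change the electronic energy at B3LYP-D3(BJ)/def2-SVP in the gas phase is 4.6 kcal/mol above the complex of the two partners, with C3-C5 at 2.12 Å (bond order 0.50), O2-C1 at 1.49 Å (0.87).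

That leaves the question of sequence, which two snapshots are a poor ground for settling by eye. It is a matter for the whole path, each bond followed over the full course of its change. As for the sequence, along the path C3-C5 lags behind O2-C1.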